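Notes to self on the hydrogen shift in `N[c:7]1[cH:1][cH:8][cH:2][nH:9]1`. One bond has to be made and one has to be given up: C1-H8 forms, and C8-H8 breaks. H8 hops from one ring carbon to its direct neighbour. With labels the step is `N[c:7]1[cH:1][cH:8][cH:2][nH:9]1>>N[C+:7]1[CH2:1][C-:8]=[CH:2][NH:9]1`.

Reading the drawing of the reactant: a five-membered ring holding N9, C7, C1, C8 and C2, with the amino group on C7. C1, C8 and C2 each carry one hydrogen, and N9 carries its own. In the product `N[C+:7]1[CH2:1][C-:8]=[CH:2][NH:9]1` the atom C1 holds two hydrogens, C8 holds none and is drawn with a formal negative charge, and C7 is drawn with a formal positive charge. No atom leaves the ring and no atom joins it; it stays five-membered.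

Bookkeeping on how this was done: the saddle point and the minima on both sides of it were optimised at B3LYP-D3(BJ)/def2-SVP, medium gas phase. Every other level below is a single point on those geometries.

Questions to keep open while reading on. How high is the climb to the saddle point at the geometry's own level? What does each of the other levels give for it? What does the product cost against the reactant? By how much does each level move the barrier?

Convention before any energy: unless something else is named, an energy here is an electronic energy at B3LYP-D3(BJ)/def2-SVP in the gas phase, and a barrier is counted from the minimum at the reactant end of the path.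

Barriers, taken level by level: on the geometries optimised at B3LYP-D3(BJ)/def2-SVP, the saddle point's and those of the minima on both sides, the barrier in electronic energy above the minimum at the reactant end of the path in the gas phase comes to 83.0 kcal/mol at B3LYP-D3(BJ)/def2-SVP, 82.9 kcal/mol at B3LYP/def2-SVP, 82.4 kcal/mol at M06-2X/def2-TZVP and 81.8 kcal/mol at ωB97M-V/def2-TZVP.

Now the two ends of the path. The geometry's own level yields a reaction energy in electronic energy between the minima at the two ends of the path at B3LYP-D3(BJ)/def2-SVP in the gas phase that comes to 68.5 kcal/mol. Next in line stands a reaction energy in electronic energy between the minima at the two ends of the path at B3LYP/def2-SVP//B3LYP-D3(BJ)/def2-SVP in the gas phase that comes to 68.5 kcal/mol. Then there is a reaction energy in electronic energy between the minima at the two ends of the path at M06-2X/def2-TZVP//B3LYP-D3(BJ)/def2-SVP in the gas phase that comes to 68.2 kcal/mol. The fourth value is a reaction energy in electronic energy between the minima at the two ends of the path at ωB97M-V/def2-TZVP//B3LYP-D3(BJ)/def2-SVP in the gas phase that comes to 66.1 kcal/mol.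

Finally the shifts against the geometry's own level, same order of levels. In electronic energy in the gas phase, the change from B3LYP-D3(BJ)/def2-SVP to B3LYP/def2-SVP//B3LYP-D3(BJ)/def2-SVP moves the barrier, counted from the minimum at the reactant end of the path, by 0.1 kcal/mol, which counts as about the same. In electronic energy in the gas phase, the change from B3LYP-D3(BJ)/def2-SVP to M06-2X/def2-TZVP//B3LYP-D3(BJ)/def2-SVP moves the barrier, counted from the minimum at the reactant end of the path, by 0.5 kcal/mol, which counts as about the same. In electronic energy in the gas phase, the change from B3LYP-D3(BJ)/def2-SVP to ωB97M-V/def2-TZVP//B3LYP-D3(BJ)/def2-SVP lowers the barrier, counted from the minimum at the reactant end of the path, by 1.2 kcal/mol.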